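`CC1(C)N=C(N)N=C(N)N1c1ccc([C:3](CCl)=[O:7])cc1.[IrH+:1]<-1<-2<-3<-45(<-[NH2:4]CC[N:2]5S(=O)(=O)C)<-[cH-]5[cH]1[cH]4[cH]3[cH]52`

We begin beside the metal, where Ir1 holds the hydride H1 and its neighbour N4 holds the proton H4. We put the step on the board, an iridium hydride complex meeting an aryl chloromethyl ketone: `CC1(C)N=C(N)N=C(N)N1c1ccc([C:3](CCl)=[O:7])cc1.[IrH+:1]<-1<-2<-3<-45(<-[NH2:4]CC[N:2]5S(=O)(=O)C)<-[cH-]5[cH]1[cH]4[cH]3[cH]52>>CC1(C)N=C(N)N=C(N)N1c1ccc([C@@H:3](CCl)[OH:7])cc1.[Ir+:1]<-1<-2<-3<-45(<-[cH]6[cH]1[cH]2[cH-]4[cH]63)[N:2](S(=O)(=O)C)CC[NH:4]5`

The ligands on Ir1 at the start include cyclopentadienyl and a mesylated ethylenediamine. The charges drawn on the metal and on its ring cancel, and the complex is neutral. The two drawn molecules form a single complex at the start and at the end. In the other partner we see C3 carrying O7, a chloromethyl group and an aryl ring, and the para nitrogen of that aryl ring belongs to a guanidine-like ring. What happens here is the reduction of a carbonyl group by an iridium hydride and the amine bound beside it. As drawn, C3-H1 and O7-H4 form, and Ir1-H1 and N4-H4 break. OrbMol v2 (a neural network potential) supplied energies and coordinates. The aromatic ring on C3 points away from the ring ligand of Ir1, and the opposite arrangement was not computed.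

The forecaster was given the drawing, the kind of step, the method and a note on the starting form, and no number. The forecaster judged the hydride firmly held on a third-row centre, and reasoned that plain cyclopentadienyl and the electron-pulling mesyl group left it only moderately eager to leave. It reasoned that the same withdrawal made the N4-H4 proton more acidic, which suggested a good hydrogen bond to O7 in the starting complex and a small addition to a barrier counted from that minimum. C3 looked activated by the withdrawing chloromethyl group, while the para nitrogen donated only weakly, its lone pair being shared with the guanidine-like ring, and the lost contact between the aryl and cyclopentadienyl rings was taken as a small cost. The forecaster pictured a concerted, asynchronous outer-sphere step, with hydride transfer leading and the proton from N4 to O7 following late. The gas-phase transfer seemed thermoneutral to mildly uphill, as the metal ended as an unsaturated amide, and the forecaster mistakenly took this to put the saddle central to slightly early, with the hydride still far from C3 and only modestly stretched from Ir1, though by Hammond's postulate an uphill step favours a later saddle.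

We take the hydride first. Ir1-H1 is 1.58 Å in the reactant form and 1.90 Å at the saddle point, and the guess for Ir1-H1 at the saddle point, 1.73 Å, ended up 0.17 Å too short. C3-H1 passes from 1.23 Å at the saddle point to 1.10 Å in the product form, and the forecast of 1.55 Å for C3-H1 at the saddle ended up 0.32 Å too long. The hydride still bridges metal and carbon at the transition state, nearer to carbon, while the proton is on the move.

Then we follow the proton. In the reactant form N4-H4 is 1.02 Å, at the transition state 1.20 Å. The saddle-point length of O7-H4 is left out, as the method fixes it less well. In the product form O7-H4 measures 0.97 Å.

Next we look at the heavy atoms around the moving pair. O7-C3 passes from 1.21 Å in the reactant form to 1.32 Å at the transition state and to 1.42 Å in the product form. Ir1-N4 passes from 2.14 Å through 2.08 Å in the transition state to 1.92 Å. At the transition state Ir1-N2 comes to 2.05 Å; it is 2.09 Å in the reactant form and 2.03 Å in the product form. We finish the geometry with the two transfer angles: at the saddle point the angle Ir1-H1-C3 comes to 146°, and at the transition state the angle N4-H4-O7 comes to 163°.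

Now we turn to the energies. OrbMol v2 aims to copy ωB97M-V/def2-TZVPD, and a small network trained at that level on similar steps corrected its electronic energies. The electronic energies hold no zero-point energy, while a hydrogen moves in this step. Counting starts at the starting form, with gas-phase electronic energy. On the board we write a climb of 21.6 kcal/mol to the saddle point. The start is one located arrangement of the partners, in one conformer, which need not be the lowest. The end minus the start is 0.9 kcal/mol, too little to call one the lower. The guess of 10.0 kcal/mol for the barrier lay 11.6 kcal/mol too low.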